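Let us put both molecules on the board and simply read them. The first is `C[N:7]=[O:1]`: a methyl group sits on N7, and N7 is doubly bonded to O1. The second is `[NH2:2][NH:3][OH:4]`: a chain of two nitrogens, where N2 is the free end that carries H2, and N3 carries the hydroxyl oxygen O4. On the product side we have `C[N:7]([OH:1])[OH:4]` and `[H]/[N:2]=[N:3]\[H]`. Four bonds do the work as drawn. N7-O4 forms and O1-H2 forms. N2-H2 breaks and N3-O4 breaks. If we trace the reacting atoms H2, N2, N3, O4, N7 and O1, they close a ring of six atoms at the transition state. The hydroxyl group ends up on N7, the hydrogen on O1, and each nitrogen of the chain gives up one substituent.

What would one expect from the structures alone? A forecaster who saw only the drawings thought that the bond from N3 to O4 would be weak and cheap to stretch. The forecaster reasoned that moving an oxygen and moving a hydrogen are different kinds of transfer, so the two should not go in step. It expected the shift of the oxygen to come first as the costly part, and it expected H2 to leave N2 only afterwards. The path should then show two stages through one saddle point, and the transition state should sit in the middle of the bond changes. For the height, the forecaster reasoned that a weak bond breaking and a strong bond forming should offset the demand of arranging a ring of six atoms.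

Now we walk along the path. We write two conventions on the board: energies are given in electronic energy at B3LYP-D3(BJ)/def2-SVP in the gas phase, unless something else is named, and a barrier is counted from the complex of the two partners. Also, the bond orders are of Wiberg's kind, in the IAO basis and the charges are IAO charges.

We stop where the hydroxyl oxygen stands between its two nitrogens and look at where H2 is: at 50% of the stretch of the path in which the bonds change the electronic energy at B3LYP-D3(BJ)/def2-SVP in the gas phase is 33.2 kcal/mol above the complex of the two partners, with N7-O4 at 1.98 Å (bond order 0.34), O1-H2 at 1.62 Å (0.14), N2-H2 at 1.04 Å (0.74), N3-O4 at 2.05 Å (0.48). Where is the saddle point on this scale? The calculation says that the transition state comes at 62% of the stretch of the path in which the bonds change. On its position: the blind forecast that the transition state would be central holds: judged by how far the bond changes have come, the transition state is central.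

Next, the hydrogen. It has one bond to give up and one to make, and along the path N2-H2 and O1-H2 change together. At the saddle point itself, at the transition state, N2-H2 is less advanced than N3-O4. On the sequence along the whole path: the blind forecast that N3-O4 would change before N2-H2 along the path has the numbers leaning in its favour: they put N3-O4 ahead, though not by enough on every measure for a firm call. On the shape of the path: the forecast that the path would run in two stages does not hold: the path has a single stage.

How high is the top? The calculation gives a barrier of 36.8 kcal/mol in electronic energy above the complex of the two partners at B3LYP-D3(BJ)/def2-SVP in the gas phase. On the same geometry, the second level gives a barrier of 46.8 kcal/mol in electronic energy above the complex of the two partners at ωB97M-V/def2-TZVP//B3LYP-D3(BJ)/def2-SVP in the gas phase. On the height: the blind forecast of 28.0 kcal/mol for the barrier in electronic energy above the complex of the two partners at B3LYP-D3(BJ)/def2-SVP in the gas phase came out 8.8 kcal/mol too low.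

Finally we go to the product end of the stretch and look at all four bonds once again, with O4 now at N7 and H2 at O1: at 100% of the stretch of the path in which the bonds change the electronic energy at B3LYP-D3(BJ)/def2-SVP in the gas phase is 11.5 kcal/mol above the complex of the two partners, with N7-O4 at 1.57 Å (bond order 0.87), O1-H2 at 0.99 Å (0.75), N2-H2 at 1.73 Å (0.12), N3-O4 at 2.32 Å (0.05).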